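`CC[CH2:2]\[CH:5]=[CH:9]/[CH:3]=[CH:7]\C=C\OC`

The bonds to account for are H2-C2, which breaks, and H2-C7, which forms, in `CC[CH2:2]\[CH:5]=[CH:9]/[CH:3]=[CH:7]\C=C\OC>>CC/[CH:2]=[CH:5]/[CH:9]=[CH:3]\[CH2:7]/C=C/OC`. Hydrogen H2 leaves C2 and arrives on C7. Between those two carbons lies the chain C5, C9, C3. C2-C5 rises to a double bond, C5-C9 drops to a single bond, C9-C3 rises to a double bond, and C3-C7 drops to a single bond.

The step drawn here, read from left to right, is a [1,5]-sigmatropic hydrogen shift.

Before anyone quotes a figure for this step, what has to be fixed? Which kind of energy is meant? From which starting point is it counted? And does the figure move when either choice changes?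

What follows is electronic energy at ωB97M-V/def2-TZVP on geometries from B3LYP-D3(BJ)/def2-SVP in the gas phase wherever nothing else is named, with each barrier counted from the reactant at its lowest located minimum. On that convention the step faces a barrier in electronic energy above the reactant at its lowest located minimum at ωB97M-V/def2-TZVP//B3LYP-D3(BJ)/def2-SVP in the gas phase that comes to 43.1 kcal/mol.

A bare electronic energy leaves the vibrations out, and they are the next thing to check. What happens once zero-point energy enters? The same saddle point then carries a barrier in electronic energy with zero-point energy above the reactant at its lowest located minimum at ωB97M-V/def2-TZVP//B3LYP-D3(BJ)/def2-SVP in the gas phase that comes to 39.5 kcal/mol. Enthalpy is the next kind to test, and the calculation places it at a barrier in enthalpy above the reactant at its lowest located minimum at ωB97M-V/def2-TZVP//B3LYP-D3(BJ)/def2-SVP in the gas phase that comes to 39.0 kcal/mol.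

Free energy comes next, and a sceptic has to ask how its vibrations were handled. The harmonic treatment yields a barrier in free energy (harmonic, 1 atm) above the reactant at its lowest located minimum at ωB97M-V/def2-TZVP//B3LYP-D3(BJ)/def2-SVP in the gas phase that comes to 40.7 kcal/mol. The treatment of low modes after Grimme places each vibration's entropy between that of a harmonic oscillator and that of a free rotor, nearer the rotor the softer the vibration, while zero-point energy and enthalpy stay harmonic. That treatment yields a barrier in free energy (low modes after Grimme, 1 atm) above the reactant at its lowest located minimum at ωB97M-V/def2-TZVP//B3LYP-D3(BJ)/def2-SVP in the gas phase that comes to 40.3 kcal/mol.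

Does the standard state touch the figure? The harmonic treatment now brings a barrier in free energy (harmonic, 1 M) above the reactant at its lowest located minimum at ωB97M-V/def2-TZVP//B3LYP-D3(BJ)/def2-SVP in the gas phase that comes to 40.7 kcal/mol. The treatment after Grimme brings a barrier in free energy (low modes after Grimme, 1 M) above the reactant at its lowest located minimum at ωB97M-V/def2-TZVP//B3LYP-D3(BJ)/def2-SVP in the gas phase that comes to 40.3 kcal/mol.

The starting point still needs checking. Every figure so far begins at the reactant's lowest minimum, yet the path has a minimum of its own at its reactant end. How high is the climb from that minimum? The step shows a barrier in electronic energy above the minimum at the reactant end of the path at ωB97M-V/def2-TZVP//B3LYP-D3(BJ)/def2-SVP in the gas phase that comes to 37.9 kcal/mol.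

Where does the step lead? The step has a reaction energy in electronic energy between the minima at the two ends of the path at ωB97M-V/def2-TZVP//B3LYP-D3(BJ)/def2-SVP in the gas phase that comes to 0.2 kcal/mol. The path also has a reaction energy in electronic energy between the minima at the two ends of the path at B3LYP-D3(BJ)/def2-SVP in the gas phase that comes to 2.1 kcal/mol.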